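`C[C:4]#[N+:3][N-:6]/[C:9](C)=[N:5]/c1ccccc1F`

Start with the bonds C4-N5, C4-N3, C9-N5 and N6-C9: which have to be made and which broken in `C[C:4]#[N+:3][N-:6]/[C:9](C)=[N:5]/c1ccccc1F>>C[c:4]1[n:3][n:6][c:9](C)[n:5]1-c1ccccc1F`? As drawn, from left to right, this step is a ring closure of an N-imidoyl nitrile imine to a 4H-1,2,4-triazole.

Now the left side: what is this molecule? You have an open chain. C4 bears a methyl group and is triple-bonded to N3, which has a formal positive charge. N3 is bonded to N6, which has a formal negative charge. N6 is bonded to C9, which bears another methyl group and is double-bonded to N5. N5 bears a phenyl ring with fluorine on the carbon next to the one bonded to N5.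

And the right side? You have a neutral five-membered ring of C4, N3, N6, C9 and N5. What is new there? C4-N5 forms and joins the two ends of the chain. What is gone? No pair of bonded atoms comes apart. Draw the ring with alternating single and double bonds, and you can read off the rest: C4-N3 drops to a double bond, C9-N5 drops to a single bond, and N6-C9 rises to a double bond. The formal charges on N3 and N6 are gone.

By reaction energy is meant the difference between the reactant and the product, each at its lowest located minimum; the energies are electronic, in the gas phase; both levels are run on one set of geometries, from B3LYP-D3(BJ)/def2-SVP. This step's reaction energy is -50.3 kcal/mol at B3LYP-D3(BJ)/def2-SVP and -49.1 kcal/mol at B3LYP-D3(BJ)/def2-TZVP, a shift of +1.2 kcal/mol. Within the class, over 33 counted steps, the shift has its median at +1.2 kcal/mol; +1.0 kcal/mol to +2.2 kcal/mol holds eight of ten; among those counted, this step lies inside that span. With a further step of this class in hand, the reaction energy at B3LYP-D3(BJ)/def2-TZVP is estimated as the one at B3LYP-D3(BJ)/def2-SVP plus 1.2 kcal/mol, with a margin of 1.0 kcal/mol (how far the span above reaches from its median); the margin tells how well the one level can stand in for the other in this class, not how accurate either is. Worked on this step, -50.3 kcal/mol plus 1.2 kcal/mol makes -49.1 kcal/mol: the value at B3LYP-D3(BJ)/def2-TZVP, to the tenth. With the geometries unchanged, a better level, ωB97M-V/def2-TZVP, gives this step a reaction energy of -57.4 kcal/mol.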